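`C[c:10]1[n:5][c:7](C)[nH:8][c:11]1O>>[H]/[N:8]=[C:11](\O)[C:10]1(C)[N:5]=[C:7]1C` is the first reaction and `c1cn[cH:4][n:1]c1>>C1=C[NH:1][C-:4]=[N+]=C1` is the second reaction. The first reaction starts from `C[c:10]1[n:5][c:7](C)[nH:8][c:11]1O`, an imidazole. Its ring has five members, three carbons and two nitrogens. Going round the ring, C10 is bonded to N5, N5 to C7, C7 to N8, N8 to C11, and C11 back to C10. C10 and C7 each bear a methyl group, C11 bears a hydroxyl group, N8 bears a hydrogen, and N5 bears no substituent. Two bonds are made or unmade outright. C7-C10 forms between the two methyl-bearing carbons. N8-C7 breaks, and the ring opens there. The new bond C7-C10 closes a new ring with N5, which is bonded to the two carbons at both ends of the reaction. That ring has three members, two carbons and one nitrogen. The four ring bonds that remain are redrawn. C11-C10 drops to a single bond, and C10-N5 drops to a single bond. N8-C11 rises to a double bond, and C7-N5 rises to a double bond. The product `[H]/[N:8]=[C:11](\O)[C:10]1(C)[N:5]=[C:7]1C` is a single molecule of two parts. One part is the new ring of C10, N5 and C7, with a double bond between N5 and C7 and a methyl group still on each carbon. The other part is attached to C10: the carbon C11, which keeps its hydroxyl group and is now doubly bonded to N8, while N8 keeps its hydrogen. C10, a ring carbon with three neighbours at the start, has four at the end: N5, C7, C11 and its methyl carbon. None of the eight bonds to hydrogen is touched: six in the methyl groups, one on N8, one on the oxygen. All barriers here stand at ωB97M-V/def2-TZVP on geometries from B3LYP-D3(BJ)/def2-SVP in the gas phase; each barrier is counted from the minimum at the reactant end of the path. Temperature 298.15 K; zero-point and thermal terms from a frequency calculation at B3LYP-D3(BJ)/def2-SVP. From electronic energy to free energy, the first reaction's barrier in kcal/mol reads 90.5 (electronic energy), 87.0 (zero-point energy added), 87.2 (enthalpy), 87.0 (free energy, harmonic, 1 atm), 86.9 (free energy, low modes after Grimme, 1 M).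

The second reaction starts from `c1cn[cH:4][n:1]c1`, pyrimidine. The ring has six members, four carbons and two nitrogens, and bears no substituent; each carbon holds one hydrogen. C4 is the carbon between the two nitrogens, H4 is its hydrogen, and N1 is one of its two nitrogen neighbours. C4-H4 breaks and N1-H4 forms: the hydrogen moves from the carbon to the adjacent ring nitrogen. No bond between ring atoms is made or unmade, and the ring stays six-membered. In the product `C1=C[NH:1][C-:4]=[N+]=C1` N1 bears the former H4, C4 is left with two ring neighbours and nothing else and is drawn with a formal negative charge, and the other nitrogen next to C4, unlabelled, is drawn with a formal positive charge and two double bonds. The charges cancel and the molecule is neutral on the whole. Three carbon-hydrogen bonds are the same at both ends, and a nitrogen-hydrogen bond is there at the end that was absent at the start. The barrier of the second reaction, kind by kind, in kcal/mol: 92.2 (electronic energy), 87.4 (with zero-point energy), 87.7 (enthalpy), 86.6 (free energy, harmonic, 1 atm), 86.6 (free energy, low modes after Grimme, 1 M). Moving the standard state from 1 atm to 1 M leaves both free-energy barriers as they are: in each reaction one species goes in and one saddle point comes out. The low modes' treatment after Grimme moves the first reaction's barrier by about -0.2 and the second's by about 0.0 kcal/mol in the last step, apart from the standard state.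

The drawings have several things in common. Each reactant is an unsaturated ring holding two nitrogens with one carbon between them, and in each reaction that carbon is among the reacting atoms. Each product is an isomer of its reactant. The differences are several. The imidazole of the first reaction carries two methyl groups and a hydroxyl group, the pyrimidine of the second reaction carries hydrogens alone. The ring of the imidazole is cut and a three-membered ring is built from its atoms, whereas the six-membered ring of the pyrimidine keeps all its ring bonds. The skeleton of heavy atoms is reconnected in the ring contraction and left untouched in the hydrogen shift. The product of the hydrogen shift is drawn with formal charges, the product of the ring contraction with none. Read off the lists of changing bonds, in the second reaction a hydrogen is among the atoms whose bonds form or break, in the first reaction none is; both start from one molecule and end as one. In the calculation, zero-point energy shifts the second reaction's barrier by -4.8 and the first reaction's by -3.5 kcal/mol; 1.3 kcal/mol lies between the two steps, and the lower one is the second reaction's. Counted off the drawings, the imidazole has eight bonds to hydrogen and the pyrimidine has four; the first reaction has eight modes above 2,500 cm-1 in the reactant and eight at the saddle point; the second has four and three; in both the first count equals the number of bonds to hydrogen atoms. C4-H4 breaks in the second reaction, and of the two zero-point steps the modes above 2,500 cm-1 give -0.4 in the first reaction and -4.5 kcal/mol in the second, 4.1 kcal/mol apart, the lower in the second reaction; all other modes together give -3.1 in the first and -0.3 kcal/mol in the second. The zero-point step is the lower where a hydrogen is among the atoms whose bonds form or break, as in 79 of 100 pairs of this kind. The modes above 2,500 cm-1 are the stretches of the bonds to hydrogen; in the second reaction the one such bond that breaks has no stretch of that kind at the saddle point: it has become the motion over the barrier, which carries no zero-point energy: so the second reaction's barrier with zero-point energy falls. For the imidazole, whose eight bonds to hydrogen all stay in place, the first reaction's zero-point step, -3.5 kcal/mol, lies below the first tenth of the 5,257 reactions from one molecule with no hydrogen among the atoms whose bonds form or break: median -1.9, first and last tenth -3.3 and -0.8 kcal/mol. With H4 moving from C4 to N1 in the pyrimidine, among the 624 reactions from one molecule, where a hydrogen goes from carbon to nitrogen, the zero-point step has a median of -3.9 and its first and last tenth at -4.9 and -3.1 kcal/mol: the second reaction's, -4.8 kcal/mol, lies between these two tenths. Between the ring contraction and the hydrogen shift, the second reaction's barrier is the higher by 1.7 kcal/mol in electronic energy; in free energy (low modes after Grimme, 1 M) no more than 1.0 kcal/mol lies between the two.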